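Which groups sit on or next to the reacting atoms in `CCC/C(C)=[C:3]1/[CH2:2][C:9](=O)[O:5]1>>CCCC(C)=[C:3]=[O:5].O=[C:9]=[CH2:2]`?

The step drawn here, read from left to right, is a [2+2] cycloreversion of a 4-alkylidene beta-lactone to two ketenes.

The reactant is `CCC/C(C)=[C:3]1/[CH2:2][C:9](=O)[O:5]1`, and its lactone ring is four-membered. C3 is an alkene carbon, and its double bond runs out of the ring to a carbon that bears a methyl group and a propyl group. C2 is a methylene carbon, with two hydrogens as its only substituents. C9 is the carbonyl carbon of the lactone. O5 is the ring oxygen, bonded to C3 and to C9.

Which bonds change? C2-C3 and C9-O5 break; these are opposite sides of the ring. C2-C9 rises to a double bond. O5-C3 rises to a double bond.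

What are the two products? One is `CCCC(C)=[C:3]=[O:5]`, the disubstituted ketene. C3 is its central carbon, with O5 as its oxygen and the carbon bearing the methyl and propyl groups at its other end. The other is `[CH2:2]=[C:9]=O`, the parent ketene. C9 is its central carbon, bonded to the carbonyl oxygen of the lactone, and C2 is its methylene end.

The geometries are those optimised in the gas phase, and a solvent model enters by single-point energies on them; barriers are told in electronic energy, at B3LYP-D3(BJ)/def2-SVP; every barrier is taken from the reactant at its lowest located minimum. This step's barrier stands at 52.1 kcal/mol in the gas phase and at 49.5 kcal/mol in a conductor-like polarizable continuum model of toluene, a shift of -2.6 kcal/mol with the change of medium. Among the steps counted for the class, 55 in all, the same change of medium shifts the barrier by -2.5 kcal/mol in the median, and by -3.6 kcal/mol to -1.5 kcal/mol in eight of ten; this step is one of the counted; it lies within that span. Where a further step of this class comes in, its barrier in the gas phase less 2.5 kcal/mol stands for the one in the conductor-like model of toluene, in most cases within 1.1 kcal/mol, the farthest that the span runs from its median; the margin is as wide as the shift scatters in the class and says nothing of a model's accuracy. For the step at hand, 52.1 kcal/mol less 2.5 kcal/mol gives 49.6 kcal/mol, beside 49.5 kcal/mol computed in the conductor-like model of toluene; the two lie 0.1 kcal/mol apart, inside the margin; had nothing been taken off, 2.6 kcal/mol would lie between the two.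

How often such an estimate holds was counted on some computed cases of the class; for further cases it may hold less often.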